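A: On seeing `O=[C:4]([NH2:3])[CH2:7][CH:6]=[O:8]`, the forecaster thought of one molecule falling apart into three fragments through a ring of five reacting atoms: H6, C6, C7, C4 and N3.

B: Spell out the bonds as drawn.

A: H6 is carried from the aldehyde carbon to the amide nitrogen. C6-H6 breaks and N3-H6 forms. C7-C6 breaks, which sets carbon monoxide free. N3-C4 breaks, which sets ammonia free. What remains of C4 and C7 is `C=C=O`.

B: What did the forecaster make of the cost?

A: The forecaster reasoned that the hydrogen must come off a carbon that is not acidic and that a strong carbon-carbon bond must go with it. It reasoned that the amide carbon-nitrogen bond would resist cleavage, since the nitrogen lone pair was thought to lend it partial double-bond character. The forecaster judged the amide nitrogen a poor acceptor for the hydrogen, and it expected the ring of five atoms to make the transfer awkward. A very costly climb was therefore expected.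

B: And where on the path would the saddle point sit?

A: The forecaster reasoned that bond breaking would outweigh bond making in this step. It reasoned that the transition state should therefore lie late, looking like the separated fragments. The bond from C6 to H6 was expected to be considerably stretched, with the hydrogen on its way to nitrogen. The bond from C7 to C6 was expected to be stretched as carbon monoxide departs.

B: Then the geometry of the calculation. What does the saddle point look like?

A: The calculation gives lengths of 1.24 Å for N3-H6 and 1.49 Å for C6-H6 and 1.52 Å for N3-C4 and 2.09 Å for C7-C6 at the transition state. For reference, the starting minimum has C6-H6 at 1.12 Å at the reactant end of the path and C7-C6 at 1.52 Å.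

B: How is the motion across the top distributed over these bonds?

A: The calculation finds a single imaginary frequency of 1171i cm-1. Within that mode, of the stretching of the four forming and breaking bonds in the imaginary mode, C6-H6 makes up 51%, and of the stretching of the four forming and breaking bonds in the imaginary mode, N3-H6 makes up 47%.

B: So the hydrogen moves. How far has each bond changed by then?

A: A convention is needed here: charges are IAO charges and bond orders are Wiberg bond orders in the IAO basis, at B3LYP-D3(BJ)/def2-SVP. By that measure C6-H6 stands at 55% of its change in bond order at the transition state, and N3-H6 stands at 53% of its change in bond order. For the carbon-carbon bond, C7-C6 stands at 52% of its change in bond order.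

B: And the amide bond?

A: There the calculation says that N3-C4 stands at 30% of its change in bond order. As for the sequence, along the path C6-H6 changes before N3-C4, and along the path N3-C4 lags behind C7-C6.

B: Does that split the path into separate events?

A: According to the calculation, the path runs in one stage, with a synchronicity of 0.87 at the transition state. Over all four bonds, on average the four forming and breaking bonds stand at 48% of their change in bond order at the transition state.

B: Now the energy. Which convention applies?

A: This one: unless something else is named, an energy here is an electronic energy at ωB97M-V/def2-TZVP on geometries from B3LYP-D3(BJ)/def2-SVP in the gas phase, and a barrier is counted from the minimum at the reactant end of the path. The calculation gives a barrier of 59.3 kcal/mol in electronic energy above the minimum at the reactant end of the path at ωB97M-V/def2-TZVP//B3LYP-D3(BJ)/def2-SVP in the gas phase.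

B: What does the other end of the path cost?

A: The calculation gives a reaction energy of 29.1 kcal/mol in electronic energy between the minima at the two ends of the path at ωB97M-V/def2-TZVP//B3LYP-D3(BJ)/def2-SVP in the gas phase.

B: Then the guesses, one at a time. The height?

A: On the height, the blind forecast of 78.0 kcal/mol for the barrier in electronic energy above the minimum at the reactant end of the path at ωB97M-V/def2-TZVP//B3LYP-D3(BJ)/def2-SVP in the gas phase came out 18.7 kcal/mol too high.

B: The place of the saddle point?

A: On that point, the blind forecast that the transition state would be late does not hold: the transition state is central.

B: The two lengths?

A: For the bond to hydrogen, the blind forecast of 1.40 Å for C6-H6 at the transition state came out 0.09 Å too short, which counts as a hit. For the carbon-carbon bond, the forecast of 2.05 Å for C7-C6 came out 0.04 Å too short, which counts as a hit.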